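`C[C:1](C(=[OH+])/[CH:5]=[CH:8]/C)=[CH2:4]`

A methyl group sits on C1 and another on C8, and a single carbon bearing a protonated oxygen links C1 to C5 in the cation on the left of the reaction: `C[C:1](C(=[OH+])/[CH:5]=[CH:8]/C)=[CH2:4]>>C[C+:1]1C(O)=[CH:5][C@H:8](C)[CH2:4]1`. The step drawn here, read from left to right, is a Nazarov cyclisation.

The reactant is an open-chain ketone protonated on its oxygen, and the formal positive charge is drawn on that oxygen. Two carbon-carbon double bonds flank the carbonyl carbon. On one side stands the C1-C4 double bond: C4 is a methylene end with two hydrogens, and C1 carries the methyl group and no hydrogen. On the other side stands the C5-C8 double bond: C5 bears one hydrogen, and C8 bears one hydrogen and the methyl group. This methyl group and the carbonyl carbon are drawn trans across C5-C8. Five carbons thus run in an unbranched row, C4, C1, the carbonyl carbon, C5 and C8, and the two ends of this row, C4 and C8, are not bonded to each other in the reactant.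

The new bond C4-C8 closes these five carbons into a ring. C4-C1 drops to a single bond, and C5-C8 drops to a single bond. The product is a five-membered carbocycle with a formal positive charge on C1, which keeps its methyl group and has three bonds to carbon. The oxygen is now a hydroxyl group, and its carbon carries the ring's one double bond, to C5. C4 is a ring methylene, and C8 is a stereocentre bearing one hydrogen and the methyl group.

Both barriers count from the reactant at its lowest located minimum, at B3LYP-D3(BJ)/def2-SVP in the gas phase, with geometries and harmonic frequencies of that level; in this class one molecule passes through the saddle point. The energy that vibrations keep at absolute zero, the zero-point energy, differs between starting point and saddle point: that difference is added. The barrier goes from 18.2 kcal/mol in electronic energy to 17.5 kcal/mol with zero-point energy: by -0.7 kcal/mol. Four in five of 133 counted reactions of the class show a correction from -1.0 kcal/mol to -0.5 kcal/mol, median -0.8 kcal/mol. A margin of 0.3 kcal/mol around the electronic barrier less 0.8 kcal/mol took in at least four in five of these reactions: keep it for a further reaction. Here: 18.2 kcal/mol less 0.8 kcal/mol leaves 17.4 kcal/mol, against 17.5 kcal/mol computed: 0.1 kcal/mol apart, inside the margin.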